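`O=[S:1]1(=O)[CH2:7][CH:10]=[CH:8][C:5](c2ccc(Cl)cc2)=[CH:3][CH2:2]1`

Two methylene groups, C2 and C7, flank the sulfonyl sulfur S1 in the reaction `O=[S:1]1(=O)[CH2:7][CH:10]=[CH:8][C:5](c2ccc(Cl)cc2)=[CH:3][CH2:2]1>>O=[S:1]=O.Clc1ccc(/[C:5](=[CH:8]/[CH:10]=[CH2:7])[CH:3]=[CH2:2])cc1`. As drawn, from left to right, this step is a cheletropic loss of sulfur dioxide from a 2,7-dihydrothiepine 1,1-dioxide to a hexa-1,3,5-triene whose middle double bond is cis along the chain.

The reactant, `O=[S:1]1(=O)[CH2:7][CH:10]=[CH:8][C:5](c2ccc(Cl)cc2)=[CH:3][CH2:2]1`, is a cyclic compound with one sulfonyl group. Its ring holds seven atoms: one sulfur and six carbons. S1 bears two oxo oxygens, and C2 and C7 each bear two hydrogens. The ring neighbour of C2 is C3, which carries one hydrogen and is double-bonded to C5. C5 carries no hydrogen; its substituent is a para-chlorophenyl group. The ring neighbour of C7 is C10, which carries one hydrogen and is double-bonded to C8, and C8, also with one hydrogen, is singly bonded to C5.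

Two molecules stand on the product side. One is sulfur dioxide, `O=[S:1]=O`, made up of S1 and its two oxygens. The other is the triene `[CH2:7]=[CH:10]/[CH:8]=[C:5](\[CH:3]=[CH2:2])c1ccc(Cl)cc1`, an open chain of six carbons in the order C2, C3, C5, C8, C10, C7, with C2 and C7 as its methylene ends. The bonds that are gone are C2-S1 and C7-S1. C3-C2 rises to a double bond, C8-C5 rises to a double bond, and C7-C10 rises to a double bond. C5-C3 drops to a single bond, and C10-C8 drops to a single bond.

The two levels differ in how the energy is computed, not in the structures: the geometries are those of B3LYP-D3(BJ)/def2-SVP; the comparison is of electronic energies in the gas phase; by reaction energy is meant the difference between the separate, relaxed molecules of the two sides. For this step the calculation gives a reaction energy of 13.7 kcal/mol at B3LYP-D3(BJ)/def2-SVP and of 17.1 kcal/mol at B3LYP-D3(BJ)/def2-TZVP, a shift of +3.4 kcal/mol. For this class (137 counted steps), the same change of level shifts the reaction energy by +3.2 kcal/mol in the median, by +1.7 kcal/mol to +3.9 kcal/mol in eight of ten; this step is among those counted and lies inside that span. For a further step in this class, add 3.2 kcal/mol to the value at B3LYP-D3(BJ)/def2-SVP, and the result estimates that step's reaction energy at B3LYP-D3(BJ)/def2-TZVP, with a margin of 1.5 kcal/mol, that span's farthest reach from its median; what the margin covers is the shift's spread among the counted steps, not the error of either level. For this step the rule yields 13.7 kcal/mol plus 3.2 kcal/mol, that is 16.9 kcal/mol, where B3LYP-D3(BJ)/def2-TZVP gives 17.1 kcal/mol, a gap of 0.2 kcal/mol, inside the margin.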